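In `F/[CH:9]=[CH:5]/[CH:4]=[CH2:2].CC(C)[CH:6]=[O:3]>>CC(C)[C@@H:6]1[CH2:2][CH:4]=[CH:5][C@@H:9](F)[O:3]1` the bonds to be made are C2-C6 and C9-O3, while the four other bonds that change do so in order and all remain in place. The step drawn here, read from left to right, is a hetero-Diels-Alder reaction of a diene with a heterodienophile.

The diene is a chain of four carbons, C2, C4, C5 and C9, drawn with the double bonds C2-C4 and C5-C9 joined by the single bond C4-C5. Its C2 end is an unsubstituted methylene. Its C9 end bears one fluorine and one hydrogen, and the C5-C9 double bond is drawn with the fluorine trans to C4. The heterodienophile is an aldehyde whose carbonyl carbon, C6, is double-bonded to O3 and bears one hydrogen and an isopropyl group. The carbon-fluorine bond and the bonds of the isopropyl group stay as drawn.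

C2-C6 joins the methylene end of the diene to the carbonyl carbon, and C9-O3 joins the fluorine-bearing end to the carbonyl oxygen. C6-O3 drops to a single bond, as do C2-C4 and C5-C9, and C4-C5 rises to a double bond.

The product is a new six-membered ring holding one oxygen, O3, with C4-C5 as its one double bond. In that ring C9 bears the fluorine, a hydrogen and O3, and C6 bears the isopropyl group, a hydrogen and O3. C6 and C9 are stereocentres, each drawn with a defined configuration.

At the saddle point the reacting atoms form a ring of six atoms, and the transition state is exo.

Both barriers are electronic energies in the gas phase, counted from the separated molecules, on geometries from B3LYP-D3(BJ)/def2-SVP. This step's barrier reads 27.1 kcal/mol at B3LYP/def2-SVP and 19.3 kcal/mol at B3LYP-D3(BJ)/def2-SVP, a move by -7.8 kcal/mol. Eight of ten of the 638 steps of its class computed alike show a move between -8.9 kcal/mol and -6.0 kcal/mol, with a median of -7.2 kcal/mol: this step lies inside that span. For a next step of this class computed alike: add the class's median to the barrier at B3LYP/def2-SVP and allow for 1.7 kcal/mol: so near the sum came to the barrier at B3LYP-D3(BJ)/def2-SVP in eight of ten or more of these steps. Held against this step: the sum, 19.9 kcal/mol, lies 0.6 kcal/mol from the barrier at B3LYP-D3(BJ)/def2-SVP, 19.3 kcal/mol: inside the allowance.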